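Both reactions bring an N-methyl nitrone to propyne. In the tert-butyl member the nitrone is `CC(C)(C)/[CH:6]=[N+:2](/C)[O-:7]`, in the 4-fluorophenyl member it is `C/[N+:2]([O-:7])=[CH:6]/c1ccc(F)cc1`, and the alkyne in both is `C[C:5]#[CH:4]`. Two new bonds close a ring of five atoms: C6-C5 forms between the nitrone carbon and the methyl-bearing alkyne carbon, and O7-C4 forms between the nitrone oxygen and the terminal alkyne carbon. The group that varies stands directly on C6, an atom that gains a bond. C5, its new neighbour, carries a methyl group. O7 and C4 lie on the other side of the ring.

What would one expect from the structures alone? The forecaster reasoned that the ring is conjugated with the carbon-nitrogen double bond and that this would narrow the frontier orbital gap of the nitrone. It reasoned that the aryl nitrone should therefore engage propyne more strongly. The forecaster thought that the ring would also spread the partial charge developing at C6. The saturated group was expected to offer no such help, and its approach to the methyl group on C5 was expected to add a cost in distortion and repulsion. The forecaster concluded that the aryl member should have the lower barrier, by a clear gap.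

How high are the two barriers? A convention comes before the energies: unless something else is named, an energy here is an electronic energy at M06-2X/def2-TZVP on geometries from B3LYP-D3(BJ)/def2-SVP in the gas phase, and a barrier is counted from the separated molecules. On the order of the two, the forecast that the 4-fluorophenyl member would have the lower barrier holds: the barrier for the tert-butyl member, 21.8 kcal/mol, is higher than that for the 4-fluorophenyl member, 19.7 kcal/mol. At this level of theory the barrier of the tert-butyl member lies 2.1 kcal/mol above that of the 4-fluorophenyl member. On the size of the gap, the forecast of 2.0 kcal/mol for the gap by which the 4-fluorophenyl member would lie below the other came out 0.1 kcal/mol too small, which counts as a hit.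

What do the two transition states look like? A word on the yardstick: bond orders are Wiberg bond orders in the IAO basis, at B3LYP-D3(BJ)/def2-SVP. According to the calculation, the transition state is early in both members. The varied group stands on C6, and C6-C5 is the bond to ask about at the outset. The calculation finds that the two members are about the same in the C6-C5 distance, the share of its change in bond order that C6-C5 has made and the share of its change in bond order that O7-C4 has made, all at the transition state.

That leaves the bond at the oxygen end. At the level of the geometries, O7-C4 at the transition state of the 4-fluorophenyl member, 2.03 Å, is shorter than that bond at the transition state of the tert-butyl member, 2.12 Å. In addition, at the transition state of the 4-fluorophenyl member, O7-C4 and C6-C5 are about equally far along.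

Where does each step end? The calculation gives the answer that the reaction energy in electronic energy between the separate, relaxed molecules of the two sides at M06-2X/def2-TZVP//B3LYP-D3(BJ)/def2-SVP in the gas phase for the 4-fluorophenyl member, -41.2 kcal/mol, is higher than that for the tert-butyl member, -45.0 kcal/mol.

What comes with the lower barrier in this pair?

In this pair the lower barrier at M06-2X/def2-TZVP goes with the shorter O7-C4 distance at the transition state.

Now the reaction energies.

In this pair the lower barrier goes with the higher reaction energy between the separate, relaxed molecules of the two sides.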